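Student: Which bonds have to be made and broken in this step?

Tutor: Here is the reaction, `C[C:6]#[N+:8][CH2-:7].C/[CH:2]=[CH:4]/C=O>>C[C:6]1=[N:8][CH2:7][C@@H:4](C=O)[C@@H:2]1C`, and the bonds to make are C6-C2 and C7-C4; no bond is broken outright, C6-N8 drops to a double bond, and C2-C4 drops to a single bond. As drawn, from left to right, this step is a 1,3-dipolar cycloaddition of a nitrile ylide to an alkene. On the left, C6 carries a methyl group and a triple bond to the positively charged N8, and N8 is bonded to C7, a methylene end with the negative charge. The other molecule is a trans alkene: C2 carries a methyl group and C4 an aldehyde group. The product is a neutral five-membered ring. Its ring atoms run C6, N8, C7, C4, C2, with a double bond at N8. C6 bears a methyl group and no hydrogen, while C2 and C4 each bear one hydrogen and are stereocentres as drawn.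

Electronic energies in the gas phase are used throughout; by reaction energy is meant the difference between the separate, relaxed molecules of the two sides; the geometries come from B3LYP-D3(BJ)/def2-SVP and stay the same at both levels. The reaction energy of this step is -66.7 kcal/mol at B3LYP-D3(BJ)/def2-SVP, -73.9 kcal/mol at ωB97M-V/def2-TZVP: the reaction energy shifts by -7.2 kcal/mol. Within the class, over 262 counted steps, the same change of level shifts the reaction energy by -6.6 kcal/mol in the median, by -7.9 kcal/mol to -5.8 kcal/mol in eight of ten; this step, one of those counted, lies inside that span. Given a further step of the class, the estimate of the reaction energy at ωB97M-V/def2-TZVP is the value at B3LYP-D3(BJ)/def2-SVP less 6.6 kcal/mol; the margin is 1.3 kcal/mol, that span's farthest reach from its median; the margin tells how well the one level can stand in for the other in this class, not how accurate either is. For this step the rule yields -66.7 kcal/mol less 6.6 kcal/mol, that is -73.3 kcal/mol, against -73.9 kcal/mol at ωB97M-V/def2-TZVP, 0.6 kcal/mol away, inside the margin.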